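`C[C:6](=O)[N:7](C)/[C:4](C)=[N:2]/CC#N`

The question is how high the barrier of the step below stands, and what its reaction energy is, at each level of theory applied to it.

In the reactant, C6 is the carbonyl carbon of an acetyl group and is bonded to N7. N7 also carries a methyl group and is bonded to C4. C4 carries a methyl group of its own and a double bond to N2, and N2 bears the cyanomethyl group. Between C6 and N2 lie N7 and C4. The step as drawn is `C[C:6](=O)[N:7](C)/[C:4](C)=[N:2]/CC#N>>C[C:6](=O)[N:2](CC#N)/[C:4](C)=[N:7]/C`. As drawn, from left to right, this step is a 1,3-shift of an acyl group between the two nitrogens of an amidine.

Read from the two sides, C6-N2 forms and C6-N7 breaks, and N7-C4 rises to a double bond and C4-N2 drops to a single bond. The methyl groups and the cyanomethyl group stay on their atoms; the acetyl group alone changes nitrogen.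

The saddle point and the minima on both sides were optimised at B3LYP-D3(BJ)/def2-SVP, and every other level in this answer is a single point on those geometries. What energy separates the saddle point from the reactant, what separates the two sides, and how far does each number differ from one level to the next?

Barriers are counted from the reactant at its lowest located minimum; unless something else is named they are given in electronic energy, in the gas phase, at B3LYP-D3(BJ)/def2-SVP. The calculation gives a 29.2 kcal/mol barrier in electronic energy above the reactant at its lowest located minimum at B3LYP-D3(BJ)/def2-SVP in the gas phase. Beside it stands a -1.3 kcal/mol reaction energy in electronic energy between the separate, relaxed molecules of the two sides at B3LYP-D3(BJ)/def2-SVP in the gas phase.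

What does the barrier come to when the functional of the geometry is kept and only the basis set is exchanged? This single point yields a 30.1 kcal/mol barrier in electronic energy above the reactant at its lowest located minimum at B3LYP-D3(BJ)/6-31G(d)//B3LYP-D3(BJ)/def2-SVP in the gas phase and a -0.4 kcal/mol reaction energy in electronic energy between the separate, relaxed molecules of the two sides at B3LYP-D3(BJ)/6-31G(d)//B3LYP-D3(BJ)/def2-SVP in the gas phase. In electronic energy in the gas phase, the change from B3LYP-D3(BJ)/def2-SVP to B3LYP-D3(BJ)/6-31G(d)//B3LYP-D3(BJ)/def2-SVP moves the barrier, counted from the reactant at its lowest located minimum, by 0.8 kcal/mol, which counts as about the same.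

The next two levels share another functional and differ from each other in basis set. The first of them comes to a 29.3 kcal/mol barrier in electronic energy above the reactant at its lowest located minimum at ωB97X-D/def2-SVP//B3LYP-D3(BJ)/def2-SVP in the gas phase, with a -1.0 kcal/mol reaction energy in electronic energy between the separate, relaxed molecules of the two sides at ωB97X-D/def2-SVP//B3LYP-D3(BJ)/def2-SVP in the gas phase. In electronic energy in the gas phase, the change from B3LYP-D3(BJ)/def2-SVP to ωB97X-D/def2-SVP//B3LYP-D3(BJ)/def2-SVP moves the barrier, counted from the reactant at its lowest located minimum, by 0.1 kcal/mol, which counts as about the same. The second of them carries a 29.8 kcal/mol barrier in electronic energy above the reactant at its lowest located minimum at ωB97X-D/def2-TZVP//B3LYP-D3(BJ)/def2-SVP in the gas phase, with a 0.1 kcal/mol reaction energy in electronic energy between the separate, relaxed molecules of the two sides at ωB97X-D/def2-TZVP//B3LYP-D3(BJ)/def2-SVP in the gas phase. In electronic energy in the gas phase, the change from B3LYP-D3(BJ)/def2-SVP to ωB97X-D/def2-TZVP//B3LYP-D3(BJ)/def2-SVP moves the barrier, counted from the reactant at its lowest located minimum, by 0.6 kcal/mol, which counts as about the same.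

Two functionals remain, each with the basis set of the level just named. What barrier and what reaction energy does each give? One of them delivers a 27.8 kcal/mol barrier in electronic energy above the reactant at its lowest located minimum at PBE0-D3(BJ)/def2-TZVP//B3LYP-D3(BJ)/def2-SVP in the gas phase and a -0.3 kcal/mol reaction energy in electronic energy between the separate, relaxed molecules of the two sides at PBE0-D3(BJ)/def2-TZVP//B3LYP-D3(BJ)/def2-SVP in the gas phase. In electronic energy in the gas phase, the change from B3LYP-D3(BJ)/def2-SVP to PBE0-D3(BJ)/def2-TZVP//B3LYP-D3(BJ)/def2-SVP lowers the barrier, counted from the reactant at its lowest located minimum, by 1.4 kcal/mol. The other delivers a 30.8 kcal/mol barrier in electronic energy above the reactant at its lowest located minimum at ωB97M-V/def2-TZVP//B3LYP-D3(BJ)/def2-SVP in the gas phase and a -0.1 kcal/mol reaction energy in electronic energy between the separate, relaxed molecules of the two sides at ωB97M-V/def2-TZVP//B3LYP-D3(BJ)/def2-SVP in the gas phase. In electronic energy in the gas phase, the change from B3LYP-D3(BJ)/def2-SVP to ωB97M-V/def2-TZVP//B3LYP-D3(BJ)/def2-SVP raises the barrier, counted from the reactant at its lowest located minimum, by 1.5 kcal/mol.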